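Here is the problem on the board: `C[C:9](C)=[NH:2].C[C:5](C)=[CH2:7]>>C[C:9]1(C)[NH:2][CH2:7][C:5]1(C)C`. How high is the barrier of this ring closure, and what is the reaction energy? For the convention, energies are given in electronic energy at B3LYP-D3/TZVP in the gas phase, unless something else is named, and a barrier is counted from the separate reactants, each as the data set optimised it on its own. The saddle point and the energies, at B3LYP-D3/TZVP, come from the RGD1 data set, which assigned the saddle point to this reaction with a trained classifier and reports no path followed from it at a DFT level; ours, on the data set's geometries, are the bond orders and charges, at B3LYP-D3(BJ)/def2-SVP.

We begin with what is drawn. One reactant, `C[C:9](C)=[NH:2]`, is an imine: C9 bears two methyl groups and is doubly bonded to N2, which bears one hydrogen. The other reactant, `C[C:5](C)=[CH2:7]`, is an alkene: C5 bears two methyl groups and is doubly bonded to the methylene carbon C7. The product, `C[C:9]1(C)[NH:2][CH2:7][C:5]1(C)C`, is a single molecule with a ring of four atoms, and we read around it: C9, N2, C7, C5, and back to C9.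

Which bonds change between the two drawings? C9-C5 forms, joining the two carbons that carry the methyl groups. C7-N2 forms, joining the methylene carbon to the nitrogen. Inside each partner, C5-C7 drops to a single bond and C9-N2 drops to a single bond. That gives four changing bonds among four atoms, so the reacting atoms at the saddle point form a ring of four.

What does that ring look like at the saddle point? For the two new contacts the calculation gives 2.20 Å for C9-C5 and 2.02 Å for C7-N2 at the transition state. Distances alone do not tell us how much bonding there is, so we turn to bond orders, and we fix our terms: by bond order is meant the Wiberg bond order in the IAO basis, by charge the IAO charge, at B3LYP-D3(BJ)/def2-SVP on the data set's geometries. On the two forming bonds, the bond order of C7-N2 at the transition state, 0.40, is larger than that of C9-C5, 0.29. And what remains of the two double bonds? Within the partners the calculation gives a bond order of 1.21 for C5-C7 at the transition state and a bond order of 1.25 for C9-N2.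

How far has the forming pair come as a share of its whole change? Here the two forming bonds have made 35% of their change in bond order on average. As to where the saddle point stands between the two sides, the transition state is early.

Is charge spread unevenly around the ring? On the imine side the calculation finds N2 with a charge of -0.59 e at the transition state and C9 with a charge of 0.32 e. On the alkene side it finds C5 with a charge of -0.17 e and C7 with a charge of -0.06 e.

Now the question we came for: how high is the climb? The calculation gives a barrier in electronic energy at B3LYP-D3/TZVP in the gas phase (above the separate reactants, each as the data set optimised it on its own) that comes to 74.0 kcal/mol. Two double bonds are traded for two single bonds and a ring of four, so what is the balance between the two sides? It comes out as a -1.0 kcal/mol reaction energy in electronic energy at B3LYP-D3/TZVP in the gas phase (between the molecules of the two sides, each as the data set optimised it on its own). And for the way back, opening the ring into imine and alkene, the calculation gives a 75.0 kcal/mol reverse barrier in electronic energy at B3LYP-D3/TZVP in the gas phase (above the product as the data set optimised it on its own).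

The answer: a barrier of 74.0 kcal/mol in electronic energy at B3LYP-D3/TZVP in the gas phase (above the separate reactants, each as the data set optimised it on its own); a reaction energy of -1.0 kcal/mol in electronic energy at B3LYP-D3/TZVP in the gas phase (between the molecules of the two sides, each as the data set optimised it on its own).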